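Look first at what is drawn. In `C[C:4](C)=[C:3]=O`, C4 carries two methyl groups, and C3, its double-bonded neighbour, carries the oxygen. In `C[C:1]#[CH:8]`, C1 carries a methyl group, and C8, at the other end of the triple bond, carries a hydrogen.

How can these two molecules join? Each path forms two new bonds and closes a ring, and you have one choice to make: which carbon of the triple bond goes to which end of C4-C3. Let C8 bond to C3 and C1 bond to C4, and you have the unsubstituted carbon to carbonyl carbon path, `C[C:4](C)=[C:3]=O.C[C:1]#[CH:8]>>C[C:4]1(C)[C:3](=O)[CH:8]=[C:1]1C`. Let C1 bond to C3 and C8 bond to C4, and you have the substituted carbon to carbonyl carbon path, `C[C:4](C)=[C:3]=O.C[C:1]#[CH:8]>>C[C:4]1(C)[C:3](=O)[C:1](C)=[CH:8]1`. On both paths C4-C3 drops to a single bond, and the triple bond between C1 and C8 becomes a double bond. Both products, `CC1=CC(=O)C1(C)C` and `CC1=CC(C)(C)C1=O`, hold a four-membered ring. Look at where the methyl-bearing ring carbon of the double bond stands: beside the carbon with two methyl groups in the one product, beside the carbonyl carbon in the other.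

Before any number, what would a forecaster say from the structures alone? The forecaster reasoned that C3 would be the electrophilic site and that the triple bond would attack it. It reasoned that positive charge would then gather on the carbon of the triple bond left unattached. With C8 on C3, that charge should sit on C1 and draw help from its methyl group. With C1 on C3, it would be forced onto C8, a terminal carbon with no such help. The forecaster expected that the unsubstituted carbon to carbonyl carbon path would have the lower barrier.

Energies are given in electronic energy at ωB97M-V/def2-TZVP//B3LYP-D3(BJ)/def2-SVP in the gas phase, unless something else is named, and a barrier is counted from the separated molecules. The blind forecast that the unsubstituted carbon to carbonyl carbon path would have the lower barrier holds: the barrier in electronic energy above the separated molecules at ωB97M-V/def2-TZVP//B3LYP-D3(BJ)/def2-SVP in the gas phase on the unsubstituted carbon to carbonyl carbon path, 27.1 kcal/mol, is lower than that on the substituted carbon to carbonyl carbon path, 29.3 kcal/mol.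

The forecaster also guessed the size of the gap. The blind forecast of 3.0 kcal/mol for the gap by which the unsubstituted carbon to carbonyl carbon path would lie below the other, both barriers taken in electronic energy above the separated molecules at ωB97M-V/def2-TZVP//B3LYP-D3(BJ)/def2-SVP in the gas phase, came out 0.8 kcal/mol too large, which counts as a hit.

Now put the two paths on one scale. The barrier in electronic energy above the separated molecules at ωB97M-V/def2-TZVP//B3LYP-D3(BJ)/def2-SVP in the gas phase of the substituted carbon to carbonyl carbon path lies 2.2 kcal/mol above that of the unsubstituted carbon to carbonyl carbon path, and the unsubstituted carbon to carbonyl carbon path is favoured over the substituted carbon to carbonyl carbon path, of the paths computed.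

What do the two saddle points look like? You need one convention for that: by bond order is meant the Wiberg bond order in the IAO basis, by charge the IAO charge, at B3LYP-D3(BJ)/def2-SVP. Take the unsubstituted carbon to carbonyl carbon path, where the optimised structure has C4-C1 at 2.85 Å and C3-C8 at 1.71 Å at the transition state of the unsubstituted carbon to carbonyl carbon path. At the transition state of the unsubstituted carbon to carbonyl carbon path, C3-C8 is further along than C4-C1. Turn to the substituted carbon to carbonyl carbon path and you find C4-C8 at 2.71 Å and C3-C1 at 1.70 Å at the transition state of the substituted carbon to carbonyl carbon path. C3-C1 is further along than C4-C8 at the transition state of the substituted carbon to carbonyl carbon path. Where do these saddle points sit along the way from the separated molecules to the ring? The transition state is early in both paths.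

What about the two carbons that came from `C[C:4](C)=[C:3]=O`? At C4, the charge on C4 at the transition state of the unsubstituted carbon to carbonyl carbon path, -0.10 e, is more negative than that at the transition state of the substituted carbon to carbonyl carbon path, -0.07 e. At C3, the charge on C3 at the transition state of the unsubstituted carbon to carbonyl carbon path, 0.30 e, and that at the transition state of the substituted carbon to carbonyl carbon path, 0.31 e, are about the same.

And the products, once the ring is closed? The reaction energy in electronic energy between the separate, relaxed molecules of the two sides at ωB97M-V/def2-TZVP//B3LYP-D3(BJ)/def2-SVP in the gas phase on the substituted carbon to carbonyl carbon path, -43.0 kcal/mol, is higher than that on the unsubstituted carbon to carbonyl carbon path, -44.5 kcal/mol.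

One check remains, and you can read it beside the barriers above: the barrier in electronic energy above the separated molecules at B3LYP-D3(BJ)/def2-SVP in the gas phase on the unsubstituted carbon to carbonyl carbon path, 19.8 kcal/mol, is lower than that on the substituted carbon to carbonyl carbon path, 22.9 kcal/mol.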